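The drawing first: `[CH:5]#[N+:3][NH-:2].C[C:8]#[C:6]c1cccc(F)c1>>C[c:8]1[nH:2][n:3][cH:5][c:6]1-c1cccc(F)c1`. In the small partner, C5 carries one hydrogen and is triple-bonded to N3, which holds the formal plus charge. N2, bonded to N3, carries one hydrogen and the formal minus charge. In the alkyne, a triple bond joins C6 and C8. C8 carries a methyl group, and C6 carries a phenyl ring with fluorine in the meta position. The new bonds are C5-C6 and N2-C8. Those two close a five-membered ring in the product, where C8 keeps the methyl group and C6 keeps the fluorophenyl group.

As drawn, from left to right, this step is a 1,3-dipolar cycloaddition of a nitrile imine to an alkyne.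

The saddle point and the minima on both sides were optimised at B3LYP-D3(BJ)/def2-SVP, and every other level here is a single point on those geometries. At the saddle point the reacting atoms form a ring of five atoms. How high is the barrier at each level? How large is the reaction energy at each? And how far does each barrier lie from the one at the geometry's own level?

Unless the sentence names something else, read every energy as electronic energy at B3LYP-D3(BJ)/def2-SVP in the gas phase and every barrier as measured from the separated molecules. The reference for these notes is a barrier that comes to 8.4 kcal/mol in electronic energy above the separated molecules at B3LYP-D3(BJ)/def2-SVP in the gas phase. Swapping only the basis set gives a barrier that comes to 6.9 kcal/mol in electronic energy above the separated molecules at B3LYP-D3(BJ)/6-31G(d)//B3LYP-D3(BJ)/def2-SVP in the gas phase. Swapping only the functional on that basis set gives a barrier that comes to 9.4 kcal/mol in electronic energy above the separated molecules at M06-2X/6-31G(d)//B3LYP-D3(BJ)/def2-SVP in the gas phase. A third functional, back on the basis set of the geometry, gives a barrier that comes to 7.9 kcal/mol in electronic energy above the separated molecules at PBE0-D3(BJ)/def2-SVP//B3LYP-D3(BJ)/def2-SVP in the gas phase. That same functional on a new basis set gives a barrier that comes to 9.5 kcal/mol in electronic energy above the separated molecules at PBE0-D3(BJ)/def2-TZVP//B3LYP-D3(BJ)/def2-SVP in the gas phase. The remaining single point gives a barrier that comes to 10.9 kcal/mol in electronic energy above the separated molecules at ωB97M-V/def2-TZVP//B3LYP-D3(BJ)/def2-SVP in the gas phase.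

Now the two ends of the step, product against reactants, in the same order. The calculation starts from a -107.0 kcal/mol reaction energy in electronic energy between the separate, relaxed molecules of the two sides at B3LYP-D3(BJ)/def2-SVP in the gas phase. Next stands a -107.7 kcal/mol reaction energy in electronic energy between the separate, relaxed molecules of the two sides at B3LYP-D3(BJ)/6-31G(d)//B3LYP-D3(BJ)/def2-SVP in the gas phase. Then comes a -113.6 kcal/mol reaction energy in electronic energy between the separate, relaxed molecules of the two sides at M06-2X/6-31G(d)//B3LYP-D3(BJ)/def2-SVP in the gas phase. The third functional brings a -117.8 kcal/mol reaction energy in electronic energy between the separate, relaxed molecules of the two sides at PBE0-D3(BJ)/def2-SVP//B3LYP-D3(BJ)/def2-SVP in the gas phase. On its new basis set there is a -111.3 kcal/mol reaction energy in electronic energy between the separate, relaxed molecules of the two sides at PBE0-D3(BJ)/def2-TZVP//B3LYP-D3(BJ)/def2-SVP in the gas phase. The remaining single point has a -109.3 kcal/mol reaction energy in electronic energy between the separate, relaxed molecules of the two sides at ωB97M-V/def2-TZVP//B3LYP-D3(BJ)/def2-SVP in the gas phase.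

Back to the saddle point, for the offsets from the reference, level by level. For the swapped basis set, with B3LYP-D3(BJ)/def2-SVP as the reference, B3LYP-D3(BJ)/6-31G(d)//B3LYP-D3(BJ)/def2-SVP gives a barrier, counted from the separated molecules, that is 1.5 kcal/mol lower, in electronic energy in the gas phase. For the swapped functional on that basis set, with B3LYP-D3(BJ)/def2-SVP as the reference, M06-2X/6-31G(d)//B3LYP-D3(BJ)/def2-SVP moves the barrier, counted from the separated molecules, by no more than 1.0 kcal/mol, in electronic energy in the gas phase: the two values count as about the same. For the third functional on the basis set of the geometry, with B3LYP-D3(BJ)/def2-SVP as the reference, PBE0-D3(BJ)/def2-SVP//B3LYP-D3(BJ)/def2-SVP moves the barrier, counted from the separated molecules, by no more than 0.5 kcal/mol, in electronic energy in the gas phase: the two values count as about the same. On its new basis set, with B3LYP-D3(BJ)/def2-SVP as the reference, PBE0-D3(BJ)/def2-TZVP//B3LYP-D3(BJ)/def2-SVP gives a barrier, counted from the separated molecules, that is 1.1 kcal/mol higher, in electronic energy in the gas phase. And for the remaining single point, with B3LYP-D3(BJ)/def2-SVP as the reference, ωB97M-V/def2-TZVP//B3LYP-D3(BJ)/def2-SVP gives a barrier, counted from the separated molecules, that is 2.5 kcal/mol higher, in electronic energy in the gas phase.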